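`C[C@H:7]1[CH:2]=[C:5](c2ccccc2)[CH2:1][O:8][C:6]1=O>>C/[CH:7]=[CH:2]\[C:5](c1ccccc1)=[CH2:1].O=[C:6]=[O:8]`

`C[C@@H:7]1[CH:2]=[C:5](C(F)(F)F)[CH2:1][O:8][C:6]1=O>>C/[CH:7]=[CH:2]\[C:5](C(F)(F)F)=[CH2:1].O=[C:6]=[O:8]`

The two reactions shown share their class: either one, taken from left to right as drawn, is a retro-hetero-Diels-Alder loss of carbon dioxide from a 3,6-dihydro-2-pyranone to a diene.

Same in the phenyl member and the trifluoromethyl member: the left-hand side is one molecule, a six-membered ring of C7, C2, C5, C1, O8 and C6, with a methyl group on C7, a carbonyl oxygen on C6 and a double bond between C2 and C5. The right-hand side is two molecules, an open-chain diene and carbon dioxide. The bond changes are the same for both members. Two bonds break: C7-C6 and C1-O8. That opens the ring at two places and leaves C6, O8 and the carbonyl oxygen as carbon dioxide. Three bonds that are single on the left are double on the right: C7-C2 rises to a double bond, C5-C1 rises to a double bond, and O8-C6 rises to a double bond. C2-C5 drops to a single bond.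

The one change between the members is the group on C5: phenyl in the phenyl member, trifluoromethyl in the trifluoromethyl member. On the left it stands on a ring carbon whose own bonds change, and that carbon is next to C1, whose bond to O8 breaks. On the right it stands on the same atom, now an inner carbon of the diene, double-bonded to C1 and single-bonded to C2. C7 and C6 are further off.

Both reaction energies are defined alike: the difference between the separate, relaxed molecules of the two sides, with the left-hand side subtracted; two reaction energies within 1.0 kcal/mol of each other are too close to call; otherwise the more negative one is named as the lower; neither the kind of energy nor the medium changes: each number is an electronic reaction energy in the gas phase; reactants and products keep the structures optimised at B3LYP-D3(BJ)/def2-SVP, at whichever level their energy is computed.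

The phenyl member's reaction energy at M06-2X/def2-TZVP amounts to 3.3 kcal/mol, the trifluoromethyl member's to 2.0 kcal/mol; the two differ by 1.3 kcal/mol, with the trifluoromethyl member the lower.

The reaction energies at ωB97M-V/def2-TZVP are 3.3 kcal/mol (the phenyl member) and 2.3 kcal/mol (the trifluoromethyl member); with a difference of 1.0 kcal/mol no lower member is named.

The trifluoromethyl member's reaction energy less the phenyl member's equals the energy of an exchange on paper, in which the trifluoromethyl member's reaction runs forwards and the phenyl member's backwards.

On going from M06-2X/def2-TZVP to ωB97M-V/def2-TZVP the reaction energy of the phenyl member shifts by 0.0 kcal/mol, the one of the trifluoromethyl member by +0.3 kcal/mol; the difference was -1.3 kcal/mol and becomes -1.0 kcal/mol: a change of 0.3 kcal/mol.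

For this class the count runs over 387 pairs, which draw on 306 reactions: this change of level shifts a reaction energy by 0.3 kcal/mol and the difference within a pair by 0.3 kcal/mol, median sizes; in eight pairs out of ten the difference changes by at most 0.6 kcal/mol; for the 272 pairs that can be ranked at M06-2X/def2-TZVP, the ranking at ωB97M-V/def2-TZVP is the same in 255, reversed in none and too close to call in 17; this pair was itself counted.

Given a further pair from this class, the difference at ωB97M-V/def2-TZVP can be put equal to the one at M06-2X/def2-TZVP, a rule that is off by 0.6 kcal/mol or less eight times out of ten; of the 272 ranked pairs the ranking survives in 255; here the difference is no steadier than a single reaction energy, whose median shift is 0.3 kcal/mol against 0.3 kcal/mol; whether either level is right in itself, these counts do not say.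

This pair: a change of 0.3 kcal/mol in the difference, within the 0.6 kcal/mol that covers eight pairs in ten; at M06-2X/def2-TZVP the lower reaction energy belongs to the trifluoromethyl member; at ωB97M-V/def2-TZVP the call is too close.

How often such an estimate holds was counted on some computed cases of the class; for further cases it may hold less often.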